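`Br[c:3]1[cH:8][cH:5]o[cH:7]1.C[C:4](C=O)=[CH2:9]`

The ring `Br[c:3]1[cH:8][cH:5]o[cH:7]1` carries bromine on C3, and its carbons C5 and C7 flank the ring oxygen, with C7 standing next to C3. The alkene has a methylene end, C9, and a substituted end, C4, which bears a methyl group and the group that varies: formyl in `[CH2:9]=[C:4](C)C=O`, acetyl in `[CH2:9]=[C:4](C)C(C)=O`. Two bonds form, C5-C9 and C7-C4. C9-C4, C3-C7 and C5-C8 each drop to a single bond, and C8-C3 rises to a double bond. The reacting atoms form a ring of six atoms at the endo transition state of both members, with the carbonyl group s-cis to the reacting C9-C4 double bond. The change therefore sits directly on C4, an atom that takes up a new bond, and the two groups differ by a methyl group on the carbonyl carbon.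

From the structures alone, one would expect this methyl group to matter. The forecaster reasoned that the formyl group would be the stronger activator of the alkene. It reasoned that the empty orbital of the aldehyde would lie lower, with nothing donating electron density into that carbonyl. The forecaster thought that the acetyl methyl group would donate mildly and would press toward the furan ring and the methyl group on C4. The forecaster expected the formyl member to have the lower barrier and expected a clear gap between the two.

Barriers are counted from the separated molecules; unless something else is named they are given in electronic energy, in the gas phase, at ωB97M-V/def2-TZVP//B3LYP-D3(BJ)/def2-SVP. The blind forecast that the formyl member would have the lower barrier does not hold: the barrier in electronic energy above the separated molecules at ωB97M-V/def2-TZVP//B3LYP-D3(BJ)/def2-SVP in the gas phase for the formyl member, 21.2 kcal/mol, is higher than that for the acetyl member, 19.8 kcal/mol. As for the size of the gap, the blind forecast of 2.0 kcal/mol for the gap by which the formyl member would lie below the other, both barriers taken in electronic energy above the separated molecules at ωB97M-V/def2-TZVP//B3LYP-D3(BJ)/def2-SVP in the gas phase, came out 3.4 kcal/mol too large. Read from one member to the other, the barrier in electronic energy above the separated molecules at ωB97M-V/def2-TZVP//B3LYP-D3(BJ)/def2-SVP in the gas phase of the acetyl member lies 1.4 kcal/mol below that of the formyl member.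

The next bonds to ask about are C7-C4, at the atom that carries the varied group, and C5-C9, at the methylene end. By bond order is meant the Wiberg bond order in the IAO basis, at B3LYP-D3(BJ)/def2-SVP. Across the two forming bonds, the two members are about the same in the mean share of their change in bond order that the two forming bonds have made, the share of its change in bond order that C5-C9 has made and the share of its change in bond order that C7-C4 has made, all at the transition state. Both members have the same sequence: at the transition state of the formyl member, C7-C4 is less advanced than C5-C9, and C5-C9 is further along than C7-C4 at the transition state of the acetyl member. Along the path, the transition state is central in both members. On how evenly the two bonds change, the synchronicity at the transition state of the acetyl member, 0.61, is larger than that at the transition state of the formyl member, 0.54. The end of the step comes next, with the product `C[C@@]1(C=O)C[C@@H]2C=C(Br)[C@H]1O2` on the formyl side and `CC(=O)[C@@]1(C)C[C@H]2C=C(Br)[C@@H]1O2` on the acetyl side, and here the reaction energy in electronic energy between the separate, relaxed molecules of the two sides at ωB97M-V/def2-TZVP//B3LYP-D3(BJ)/def2-SVP in the gas phase for the acetyl member, -14.5 kcal/mol, is lower than that for the formyl member, -12.3 kcal/mol. Finally, the barrier in electronic energy above the separated molecules at B3LYP-D3(BJ)/def2-SVP in the gas phase for the formyl member, 15.4 kcal/mol, is higher than that for the acetyl member, 14.3 kcal/mol.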